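`[CH:1]#[N+:6][CH2-:8].c1cncc([C:9]#[CH:2])c1>>c1cncc([C:9]2=[CH:2][CH:1]=[N:6][CH2:8]2)c1`

`[CH:1]#[N+:6][CH2-:8].COC[C:9]#[CH:2]>>COC[C:9]1=[CH:2][CH:1]=[N:6][CH2:8]1`

The pair shown is made of two reactions of a single class: each time, from left to right as drawn, a 1,3-dipolar cycloaddition of a nitrile ylide to an alkyne.

One group separates the two structures: C9 bears a 3-pyridyl group in the 3-pyridyl member and a methoxymethyl group in the methoxymethyl member. On the left-hand side of each reaction stand two molecules. Both members share the nitrile ylide, a chain in which C1, with its hydrogen, is triply bonded to the positively charged N6, and N6 is bonded to the negatively charged methylene carbon C8. The partner is a terminal alkyne, with C2 carrying a hydrogen and triply bonded to C9. On the right-hand side of each reaction stands one neutral molecule with a five-membered ring. Its ring atoms run C1, C2, C9, C8, N6, in that order. For both members, the right-hand side has two new bonds, C1-C2 and C8-C9. No link between two atoms is gone: C2-C9 drops to a double bond, and N6 holds a double bond to C1 in place of the triple one. On both sides, the changed group stands directly on C9, an atom whose bonds change: attached through a pyridine ring carbon in the 3-pyridyl member, and through a methylene carbon, with the oxygen and its methyl beyond it, in the methoxymethyl member.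

Only the level changes; the reaction energies stay electronic and in the gas phase; two reaction energies within 1.0 kcal/mol of each other are too close to call; otherwise the more negative one is named as the lower; for both members the reaction energy is taken between the separate, relaxed molecules of the two sides, right-hand side less left-hand side; reactants and products keep the structures optimised at B3LYP-D3(BJ)/def2-SVP, at whichever level their energy is computed.

At B3LYP/def2-SVP the reaction energy of the 3-pyridyl member is -87.5 kcal/mol and that of the methoxymethyl member -88.8 kcal/mol; the two differ by 1.3 kcal/mol, with the methoxymethyl member the lower.

For the reaction energy at B3LYP-D3(BJ)/def2-SVP the calculation returns -93.5 kcal/mol for the 3-pyridyl member and -94.3 kcal/mol for the methoxymethyl member; the two differ by 0.8 kcal/mol: too close to call.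

The difference, the methoxymethyl member's reaction energy less the 3-pyridyl member's, is what a formal exchange would cost or give: the methoxymethyl member's reaction forwards together with the 3-pyridyl member's backwards.

Between B3LYP/def2-SVP and B3LYP-D3(BJ)/def2-SVP the shifts in reaction energy are -6.0 kcal/mol for the 3-pyridyl member, -5.5 kcal/mol for the methoxymethyl member; the difference was -1.3 kcal/mol and becomes -0.8 kcal/mol: a change of 0.5 kcal/mol.

From 305 reactions of this class 330 pairs were formed and counted: signs aside, the median is 7.0 kcal/mol for a reaction energy's shift and 0.7 kcal/mol for a difference's change, and 1.4 kcal/mol bounds the change in eight pairs out of ten; for the 218 pairs that can be ranked at B3LYP/def2-SVP, the ranking at B3LYP-D3(BJ)/def2-SVP is the same in 161, reversed in 1 and too close to call in 56; this pair was itself counted for the class.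

For a pair of the class that was not counted, the difference at B3LYP/def2-SVP is kept as the estimate at B3LYP-D3(BJ)/def2-SVP, with 1.4 kcal/mol either way covering eight cases out of ten; in 161 of the 218 ranked pairs the lower member stays the same; for a single reaction energy the median shift is 7.0 kcal/mol: at least twice a difference's 0.7 kcal/mol; what is measured is the change of level, not the error of either level.

Carried over unchanged, this pair's difference would be off by 0.5 kcal/mol, within the 1.4 kcal/mol allowed; the methoxymethyl member lies lower at B3LYP/def2-SVP, while at B3LYP-D3(BJ)/def2-SVP no lower member can be named.

How often such an estimate holds was counted on some computed cases of the class; for further cases it may hold less often.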